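`CS[CH:6]=[C:9]=O.COC(=O)OC[CH:3]=[O:7]`

What does swapping the methylthio group on C6 of a ketene for fluorine do to its addition to an aldehyde?

Let us begin with what the drawings show. The methylthio ketene `CS[CH:6]=[C:9]=O` and the fluoro ketene `O=[C:9]=[CH:6]F` each meet the same aldehyde, `COC(=O)OC[CH:3]=[O:7]`, whose carbonyl carbon C3 carries a chain with a carbonate group. The varied group sits directly on C6, the end carbon of the ketene, and C6 is bonded to the central carbon C9. The product is a four-membered ring with one oxygen in it, `COC(=O)OC[C@H:3]1[O:7][C:9](=O)[C@@H:6]1SC` in the methylthio case. Reaching it takes two new bonds: C6-C3 forms, and C9-O7 forms. Alongside them, C6-C9 drops to a single bond and C3-O7 drops to a single bond. So the varied group stands on an atom that gains a bond, right beside a second such atom.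

Before any number, ask what one would expect from the structures alone. The forecaster reasoned that O7 would attack the central carbon C9. The forecaster thought the barrier should depend mostly on how electrophilic C9 is. Fluorine on C6 would pull density away from the whole ketene, and it would make C9 a better electrophile. The sulfur of the methylthio group should donate lone-pair density into the ketene, and that donation should tame C9. The forecaster expected the fluoro member to have the lower barrier, and it guessed a definite size for the gap.

The level is ωB97M-V/def2-TZVP//B3LYP-D3(BJ)/def2-SVP in the gas phase and the energies are given in electronic energy, unless something else is named; a barrier is counted from the separated molecules. The blind forecast that the fluoro member would have the lower barrier holds: the barrier in electronic energy above the separated molecules at ωB97M-V/def2-TZVP//B3LYP-D3(BJ)/def2-SVP in the gas phase for the methylthio member, 22.6 kcal/mol, is higher than that for the fluoro member, 12.1 kcal/mol. On the size of the gap, the blind forecast of 3.0 kcal/mol for the gap by which the fluoro member would lie below the other, both barriers taken in electronic energy above the separated molecules at ωB97M-V/def2-TZVP//B3LYP-D3(BJ)/def2-SVP in the gas phase, came out 7.5 kcal/mol too small. In the calculation, the barrier in electronic energy above the separated molecules at ωB97M-V/def2-TZVP//B3LYP-D3(BJ)/def2-SVP in the gas phase of the methylthio member lies 10.5 kcal/mol above that of the fluoro member.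

Now look at each transition state, one bond at a time. Start at the atom that carries the varied group. The bond to ask about is C6-C3, which joins the ketene end to the aldehyde carbon. In the optimised structures, C6-C3 at the transition state of the fluoro member, 2.37 Å, is shorter than that bond at the transition state of the methylthio member, 2.47 Å. The bond orders are of Wiberg's kind, in the IAO basis, at B3LYP-D3(BJ)/def2-SVP. Counted as progress toward the product, the share of its change in bond order that C6-C3 has made at the transition state of the fluoro member, 26%, and that at the transition state of the methylthio member, 25%, are about the same.

Then take the neighbouring atom C9 and its new bond to O7. Here C9-O7 at the transition state of the fluoro member, 1.86 Å, is longer than that bond at the transition state of the methylthio member, 1.69 Å, and the share of its change in bond order that C9-O7 has made at the transition state of the fluoro member, 36%, is smaller than that at the transition state of the methylthio member, 50%. Within the methylthio member, at the transition state of the methylthio member, C6-C3 is less advanced than C9-O7. Across the pair, the transition state is early in both members.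

At the end of the step, the reaction energy in electronic energy between the separate, relaxed molecules of the two sides at ωB97M-V/def2-TZVP//B3LYP-D3(BJ)/def2-SVP in the gas phase for the methylthio member, -33.4 kcal/mol, is higher than that for the fluoro member, -46.0 kcal/mol. For comparison, the barrier in electronic energy above the separated molecules at B3LYP-D3(BJ)/def2-SVP in the gas phase for the methylthio member, 14.7 kcal/mol, is higher than that for the fluoro member, 7.6 kcal/mol.

Which distance at the transition state goes with the barrier in this pair?

In this pair the lower barrier in electronic energy above the separated molecules at ωB97M-V/def2-TZVP//B3LYP-D3(BJ)/def2-SVP in the gas phase goes with the shorter C6-C3 distance at the transition state.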